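Look first at what you can read off the drawing: `CC[c:1]1o[cH:2][cH:4][cH:9]1.CC(=O)OC[CH:3]=[O:7]>>CC[C@:1]12O[C@H:2]([CH:4]=[CH:9]1)[O:7][C@@H:3]2COC(C)=O`. You have a furan with an ethyl group on C1, and an aldehyde, `CC(=O)OC[CH:3]=[O:7]`, whose carbonyl joins C3 to O7. Where does the group sit? On C1, an atom that gains a bond. The ring oxygen links C1 to C2, and those two carbons are the ends that react. C1-C3 forms and C2-O7 forms, so a new bridge closes across the furan. C3-O7 drops to a single bond. C9-C4 rises to a double bond, while C1-C9 and C4-C2 drop to single bonds. In the second member, `Br[c:1]1[cH:9][cH:4][cH:2]o1`, bromine takes the place of ethyl on C1, and the aldehyde stays the same.

What would you expect from the structures alone? The forecaster reasoned that density would flow out of the furan into the carbonyl. Anything that raised the furan's donating ability should lower the barrier, and anything that pulled density out of the ring should raise it. Ethyl on C1 was expected to nudge the furan's occupied level up. The forecaster expected the inductive pull of bromine to outweigh the donation from its lone pairs. The forecaster concluded that the ethyl member would have the lower barrier, and it guessed the size of the gap.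

For the energies, the level is ωB97M-V/def2-TZVP//B3LYP-D3(BJ)/def2-SVP in the gas phase, the energies are given in electronic energy and a barrier is counted from the separated molecules, unless something else is named. The blind forecast that the ethyl member would have the lower barrier does not hold: the barrier in electronic energy above the separated molecules at ωB97M-V/def2-TZVP//B3LYP-D3(BJ)/def2-SVP in the gas phase for the bromo member, 20.8 kcal/mol, is lower than that for the ethyl member, 22.2 kcal/mol. As for the margin, the blind forecast of 2.5 kcal/mol for the gap by which the ethyl member would lie below the other, both barriers taken in electronic energy above the separated molecules at ωB97M-V/def2-TZVP//B3LYP-D3(BJ)/def2-SVP in the gas phase, came out 3.9 kcal/mol too large. Put the two members side by side and the barrier in electronic energy above the separated molecules at ωB97M-V/def2-TZVP//B3LYP-D3(BJ)/def2-SVP in the gas phase of the bromo member lies 1.4 kcal/mol below that of the ethyl member.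

Now you can open up the two transition states. One convention comes in here: by bond order is meant the Wiberg bond order in the IAO basis, by charge the IAO charge, at B3LYP-D3(BJ)/def2-SVP. Which atom do you ask about at the outset? C1, the carrier of the group. The charge on C1 at the transition state of the bromo member, 0.08 e, is more negative than that at the transition state of the ethyl member, 0.17 e.

Then take the two new bonds, C1-C3 and C2-O7, and the other reacting atoms. The two members are about the same in the share of its change in bond order that C1-C3 has made, the share of its change in bond order that C2-O7 has made, the charge on C2, the charge on C3 and the charge on O7, all at the transition state.

Where does each saddle point sit on its path? The transition state is central in both members.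

And where does each step end? The reaction energy in electronic energy between the separate, relaxed molecules of the two sides at ωB97M-V/def2-TZVP//B3LYP-D3(BJ)/def2-SVP in the gas phase for the bromo member, -3.2 kcal/mol, is lower than that for the ethyl member, -0.5 kcal/mol.

What about the barriers at the level of the geometries? The barrier in electronic energy above the separated molecules at B3LYP-D3(BJ)/def2-SVP in the gas phase for the bromo member, 18.2 kcal/mol, is lower than that for the ethyl member, 20.1 kcal/mol.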